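Start with the bonds that have to be made and broken in `o1[cH:8][cH:3][cH:7][cH:1]1.C/[CH:5]=[CH:2]/C=[O+]\[B-](F)(F)F>>C[C@@H:5]1[C@@H:1]2O[C@@H:8]([CH:3]=[CH:7]2)[C@H:2]1/C=[O+]\[B-](F)(F)F`. Two bonds form: C8-C2 and C1-C5. Which bond breaks outright? None does. The other four changes are changes of order: C3-C7 rises to a double bond, while C8-C3, C7-C1 and C2-C5 each drops to a single bond.

Now read the partners. On the left you have furan, a five-membered ring of four carbons and one oxygen. The oxygen is bonded to C8 and to C1, and the carbons run round the ring in the order C8, C3, C7, C1. That chain of four carbons is your diene, with its ends at C8 and C1. The second partner is an open chain: a methyl group on C5, a double bond from C5 to C2, and on C2 a carbonyl group whose oxygen binds a boron with three fluorines.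

Which end goes where? Follow the labels: C2, the carbon with the boron-bearing carbonyl group, bonds to C8, and C5, the carbon with the methyl group, bonds to C1. What comes out? In the product, C1 and C8 are both still bonded to the oxygen, which now stands as a bridge between them. The methyl group stays on C5, and the carbonyl group stays on C2. You can also see that C1, C2, C5 and C8 are stereocentres in the product as drawn.

And the saddle point between the two ends of the step? There the reacting atoms form a ring of six atoms, and the calculation describes the saddle's shape as endo and boron syn, with the carbonyl group s-trans to the reacting C2-C5 double bond. How high is that saddle point?

Each number in a solvent rests on single points at the gas-phase geometries, in electronic energy at B3LYP-D3(BJ)/def2-SVP, and is set against the gas phase; the barrier is counted from the complex of the two partners; up to 0.5 kcal/mol counts as about the same. For this step the calculation finds a barrier of 17.1 kcal/mol in the gas phase. Acetonitrile lowers the barrier by 4.1 kcal/mol in the conductor-like model and lowers it by 4.7 kcal/mol in SMD. In the product as drawn, boron is still bonded to the carbonyl oxygen. Toluene lowers the barrier by 2.2 kcal/mol in the conductor-like model and lowers it by 2.4 kcal/mol in SMD. Acetonitrile leaves the barrier 1.9 kcal/mol below where toluene leaves it, both in the conductor-like model. By charge is meant the IAO charge. The labelled atoms are the furan carbons C8, C3, C7 and C1 and the chain carbons C2 and C5, and at them C8-C2 and C1-C5 form, C3-C7 rises to a double bond, and C8-C3, C7-C1 and C2-C5 each drops to a single bond. The labelled atoms bear 0.15 e more charge, whatever its sign, at the transition state than at the reactant end of the path. Of every 100 steps computed alike whose labelled atoms bear over 0.10 e more charge, signs aside, at the transition state, acetonitrile in the conductor-like model lowers the barrier in 73, leaves it about the same in 20 and raises it in 7: this step is one of the 73 with the lower barrier; in SMD acetonitrile lowers this step's barrier.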